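Note to self: one step, several barriers. In the allyl bromide, `C=C[CH2:1][Br:7]`, C1 is a methylene carbon that carries Br7 and sits next to the vinyl group. In the substrate, `O=c1[nH]c[n:8]c2c1nnn2CCNC(=S)Nc1cccc2ccccc12`, N8 is a ring nitrogen with no hydrogen on it. One neighbour of N8 is the ring carbon that links it to the ring nitrogen bearing hydrogen. The other is a ring-fusion carbon, bonded to the triazole nitrogen that carries the two-carbon chain out to the thiourea and naphthyl groups. The right side of the drawing is `C=C[CH2:1][n+:8]1c[nH]c(=O)c2nnn(CCNC(=S)Nc3cccc4ccccc34)c21` with `[Br-:7]`. N8-C1 forms, C1-Br7 breaks, N8 ends up with a positive formal charge and Br7 leaves as bromide.

The change drawn is a halide displacement at carbon by the ring nitrogen of a pyridine-type ring.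

Open questions: which number is "the barrier" of this one saddle point? How far apart do electronic energy and free energy put it? How far does the count move with its zero?

Convention for everything below: barriers start from the isolated molecules, in gas-phase electronic energy, except where stated. Behind both geometries and energies stands a neural network potential named OrbMol v2. The step has a barrier that comes to 23.5 kcal/mol above the separate molecules, in electronic energy. The barrier belongs to one initial conformer.

Now the kind of energy. In the treatment after Grimme, each vibration's entropy is placed between that of a harmonic oscillator and that of a free rotor, the softer the vibration the closer to the rotor, while zero-point energy and enthalpy stay harmonic. On this step, free energy (low modes treated after Grimme, 298 K, 1 atm) in place of electronic energy lifts the barrier counted from the separate molecules by 14.7 kcal/mol. Written out, the step has a barrier that comes to 38.2 kcal/mol above the separate molecules, in free energy.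

Now the zero of the count. Two partners give two candidates: the molecules apart, or the minimum they form as a pair on the reactant side. Counting from the complex of both partners instead of the separate molecules adds 8.9 kcal/mol to the electronic barrier. Written out, the step has a barrier that comes to 32.4 kcal/mol above the two partners' complex, in electronic energy. Beside it stands a barrier that comes to 33.9 kcal/mol above the partners' complex, in free energy. The potential was built to copy ωB97M-V in def2-TZVPD.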